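In the reaction `CC(C)C[C:4](=O)[O:6]/[CH:1]=[CH:9]\[CH:5]=[N:2]\C>>CC(C)C[C:4](=O)[N:2](C)/[CH:5]=[CH:9]\[CH:1]=[O:6]`, N2-C4 forms and O6-C4 breaks. The step drawn here, read from left to right, is a 1,5-shift of an acyl group from oxygen to nitrogen. The reactant is an enol ester and an imine in one open chain. The acyl carbon C4 carries a carbonyl oxygen, an isobutyl group and the ester oxygen O6. O6 is bonded on its other side to C1, a vinylic carbon with one hydrogen. A double bond joins C1 to C9, and O6 and C5 stand cis across it. C9 bears one hydrogen and is singly bonded to C5, which bears one hydrogen and is doubly bonded to the imine nitrogen N2. N2 carries a methyl group and no hydrogen. Across the N2-C5 double bond, the methyl group stands trans to C9. The chain of heavy atoms between the two heteroatoms runs O6, C1, C9, C5, N2, with C4 attached at its oxygen end. No hydrogen changes place. C1-O6 rises to a double bond, C9-C1 drops to a single bond, C5-C9 rises to a double bond, and N2-C5 drops to a single bond. New in the product is an amide: N2 now bears the acyl carbon C4, the methyl group and C5, while O6 is the carbonyl oxygen of an aldehyde at C1. The new double bond between C5 and C9 is drawn cis, with N2 and C1 on the same side. On geometries from B3LYP-D3(BJ)/def2-SVP throughout: electronic energies in the gas phase, with barriers from the reactant at its lowest located minimum. This step's barrier reads 16.2 kcal/mol at M06-2X/def2-TZVP and 15.2 kcal/mol at ωB97M-V/def2-TZVP, a move by -1.0 kcal/mol. Among the 106 steps of its class computed alike the median move is -0.8 kcal/mol; between -1.8 kcal/mol and -0.5 kcal/mol lie eight of ten: this step lies inside that span. In eight of ten or more of these steps the class's median, added to the barrier at M06-2X/def2-TZVP, gave the barrier at ωB97M-V/def2-TZVP to within 1.0 kcal/mol: on a next step of the class computed alike allow for that much. For this step the sum is 15.4 kcal/mol and the barrier at ωB97M-V/def2-TZVP 15.2 kcal/mol: 0.2 kcal/mol apart, within the allowance; taken as it is, the barrier at M06-2X/def2-TZVP misses that at ωB97M-V/def2-TZVP by 1.0 kcal/mol; this step is one of the 106 steps counted.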